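`N[C:9](=O)[O:7][CH2:6][CH2:5][CH3:1]`

Both reactants carry the same propyl chain on O7, and O7 is bonded to the carbonyl carbon C9. In `N[C:9](=O)[O:7][CH2:6][CH2:5][CH3:1]` an amino group sits on C9; in `O=[CH:9][O:7][CH2:6][CH2:5][CH3:1]` a hydrogen stands in its place. The changed group therefore sits directly on a reacting atom. C9 takes up H1, as C9-H1 forms, and C9 gives up O7, as O7-C9 breaks. C1-H1 breaks and C5-C6 breaks in the same step, and the reacting atoms form a ring of six. The amino member reacts as `N[C:9](=O)[O:7][CH2:6][CH2:5][CH3:1]>>[CH2:1]=[CH2:5].[O:7]=[CH2:6].N[CH:9]=O`.

What would the group on C9 do to the climb? The forecaster reasoned that the nitrogen lone pair would feed electron density into the carbonyl group and that C9 would then accept H1 less readily. It reasoned that the same delocalization would hold the reactant down and would be partly given up on the way to the transition state. The forecaster thought that the bond from O7 to C9 would be the plainer single bond with hydrogen on C9 and should break more readily there, but the premise is mistaken: that bond has more double-bond character in the reactant with hydrogen on C9, where no nitrogen competes with O7 in donating to the carbonyl group.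

How high are the two barriers? For what comes next, energies are given in electronic energy at ωB97M-V/def2-TZVP//B3LYP-D3(BJ)/def2-SVP in the gas phase, unless something else is named, and a barrier is counted from the minimum at the reactant end of the path. On the two barriers side by side: the blind forecast that the hydrogen member would have the lower barrier holds: the barrier in electronic energy above the minimum at the reactant end of the path at ωB97M-V/def2-TZVP//B3LYP-D3(BJ)/def2-SVP in the gas phase for the amino member, 103.1 kcal/mol, is higher than that for the hydrogen member, 98.0 kcal/mol. The calculation gives the difference directly: the barrier in electronic energy above the minimum at the reactant end of the path at ωB97M-V/def2-TZVP//B3LYP-D3(BJ)/def2-SVP in the gas phase of the amino member lies 5.1 kcal/mol above that of the hydrogen member. On the size of that difference, the blind forecast of 4.0 kcal/mol for the gap by which the hydrogen member would lie below the other, both barriers taken in electronic energy above the minimum at the reactant end of the path at ωB97M-V/def2-TZVP//B3LYP-D3(BJ)/def2-SVP in the gas phase, came out 1.1 kcal/mol too small, which counts as a hit.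

Where does each step end? According to the calculation, the reaction energy in electronic energy between the minima at the two ends of the path at ωB97M-V/def2-TZVP//B3LYP-D3(BJ)/def2-SVP in the gas phase for the amino member, 53.7 kcal/mol, is lower than that for the hydrogen member, 60.8 kcal/mol. On the place of the saddle point along the path, the transition state is late in both members.

How do the bonds at C9 stand at the saddle point? A note on the quantities used: the bond orders are of Wiberg's kind, in the IAO basis and the charges are IAO charges, at B3LYP-D3(BJ)/def2-SVP. The group stands on C9. For the bond that C9 gives up, the calculation finds that the share of its change in bond order that O7-C9 has made at the transition state of the amino member, 73%, is larger than that at the transition state of the hydrogen member, 60%. For the bond that C9 acquires, the share of its change in bond order that C9-H1 has made at the transition state of the amino member, 60%, is smaller than that at the transition state of the hydrogen member, 70%.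

What of the two bonds away from C9? For the bond that releases H1, the share of its change in bond order that C1-H1 has made at the transition state of the amino member, 62%, is smaller than that at the transition state of the hydrogen member, 74%. For the carbon-carbon bond of the chain, the share of its change in bond order that C5-C6 has made at the transition state of the hydrogen member, 65%, is larger than that at the transition state of the amino member, 54%.

How do the bonds compare within each member? The calculation finds that at the transition state of the amino member, O7-C9 is further along than C5-C6, and that C1-H1 and C9-H1 are about equally far along at the transition state of the amino member. With hydrogen on C9, at the transition state of the hydrogen member, C5-C6 and O7-C9 are about equally far along, and at the transition state of the hydrogen member, C1-H1 and C9-H1 are about equally far along.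

Where does the charge sit? On the carbonyl carbon, the calculation finds that the charge on C9 at the transition state of the hydrogen member, 0.22 e, is more negative than that at the transition state of the amino member, 0.43 e. On its oxygen neighbour, the charge on O7 at the transition state of the hydrogen member, -0.33 e, is more positive than that at the transition state of the amino member, -0.44 e. For the remaining ring atoms, the two members are about the same in the charge on H1, the charge on C1, the charge on C5 and the charge on C6, all at the transition state.

Which share of bond change goes with the barrier in this pair?

In this pair the lower barrier in electronic energy above the minimum at the reactant end of the path at ωB97M-V/def2-TZVP//B3LYP-D3(BJ)/def2-SVP in the gas phase goes with the smaller share of its change in bond order that O7-C9 has made at the transition state.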